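Bonds to make and break, read from `O=C(C(F)(F)F)[C:2]1=[CH:1][C@H:3]2CC[C@@H:5]1[C:8]2=[O:6]>>[O+:6]#[C-:8].O=C(C(F)(F)F)[C:2]1=[CH:5]CC[CH:3]=[CH:1]1`: C3-C8 and C5-C8 break, C3-C1 and C2-C5 rise to double bonds, C1-C2 drops to a single bond, and C8-O6 rises to a triple bond. Note to self: nothing on that list joins atoms that were apart, so the drawn change is the loss of two bonds plus a reshuffle of bond orders around the ring.

Take the reactant as drawn, `[O:6]=[C:8]1[C@H:5]2CC[C@@H:3]1[CH:1]=[C:2]2C(=O)C(F)(F)F`. It is a bicycle with seven ring carbons. C3 and C5 are the bridgeheads. Three bridges join them: C1 and C2, linked by a double bond; two methylene carbons; and C8 alone, the carbonyl carbon, with O6 on it. C2 carries the trifluoroacetyl group.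

Now count bonds atom by atom. C8 starts with bonds to C3, C5 and O6. Strip away the two ring bonds and C8 and O6 stand alone as `[C-:8]#[O+:6]`, carbon monoxide. Each bridgehead is left one bond short and makes it up with its neighbour on the alkene bridge: C3 with C1, C5 with C2. C1 and C2 stay joined, now by a single bond. Every ring through C8 opens, and the six-membered ring, which lacks C8, survives. What remains is `O=C([C:2]1=[CH:5]CC[CH:3]=[CH:1]1)C(F)(F)F`, a ring diene with the trifluoroacetyl group still on C2 and the two methylene carbons untouched.

So how high is the saddle point on the way out of the bicycle?

No structure was relaxed in a solvent: each number there rests on single points at the gas-phase geometries and is set against the gas phase; energies are electronic, at B3LYP-D3(BJ)/def2-SVP, the barrier counted from the minimum at the reactant end of the path; 0.5 kcal/mol or less counts as about the same.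

For the loss of carbon monoxide the calculation gives a barrier of 31.9 kcal/mol in the gas phase.

Acetonitrile raises the barrier by 1.3 kcal/mol in the conductor-like model and raises it by 2.2 kcal/mol in SMD.

The trifluoroacetyl group on C2 keeps all its bonds as drawn.

Toluene raises the barrier by 0.7 kcal/mol in the conductor-like model and raises it by 1.6 kcal/mol in SMD.

C8 is the one atom that parts from two carbons in this step.

Acetonitrile leaves the barrier 0.6 kcal/mol above where toluene leaves it, both in the conductor-like model.

O6 stays on C8 and leaves the bicycle with it.

Charges are IAO charges.

The labelled atoms are the alkene carbons C1 and C2, the bridgeheads C3 and C5, the carbonyl carbon C8 and its oxygen O6, and the bonds that change at them are C3-C8 and C5-C8, which break, C3-C1 and C2-C5, which rise to double bonds, C1-C2, which drops to a single bond, and C8-O6, which rises to a triple bond.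

At the transition state the labelled atoms bear 0.38 e less charge, signs aside, than at the reactant end of the path.

Take 100 steps computed alike whose labelled atoms bear over 0.10 e less charge, signs aside, at the transition state: acetonitrile in the conductor-like model lowers the barrier in 31 of them, leaves it about the same in 36 and raises it in 33; this step is among the 33 with the higher barrier; in SMD acetonitrile raises this step's barrier.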